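I write the step down as drawn: `c1n(CC(=O)NS(=O)(c2ccccc2Cl)=O)[cH:8][c:3](c(=O)c1)S(=O)(N)=O.[CH3:4]>>c1cc(S(=O)(NC(CN2C=CC([C:3](S(=O)(=O)N)[C@H:8]2[CH3:4])=O)=O)=O)c(Cl)cc1`. One bond has to be made: C8-C4, between the ring carbon C8 and the methyl carbon C4. No drawn bond has to be broken. C3-C8 is a ring bond in the substrate and a single bond in the product. The drawing shows an attack of a small carbon radical on a carbon of a six-membered aromatic ring.

Now the neighbours. C8 carries one hydrogen and is bonded to the ring nitrogen and to C3. C3 carries the sulfonamide group, and its other ring neighbour is the ring carbonyl carbon. The ring nitrogen carries a side chain with an amide carbonyl, a second sulfonyl group and a chlorinated benzene ring. None of the side chain's atoms is labelled. In the product C8 holds the methyl group and its hydrogen, and C3 is drawn as the radical centre. The ring stays six-membered.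

Two questions now. How long is the new bond at the transition state? How long is the ring bond C3-C8 there?

The new bond comes to C8-C4 at 2.18 Å in the transition state. The ring bond shows C3-C8 of length 1.38 Å at the saddle point, against C3-C8 at 1.35 Å at the path's start. For the finished bonds I note C8-C4 measuring 1.54 Å at the product end of the path and C3-C8 at 1.49 Å in the path's last minimum.

I turn to the energies. From here on, counting starts at the separate molecules, with gas-phase free energy (low modes after Grimme, at 298 K and 1 atm). The neural network potential OrbMol v2 yielded coordinates and energies.

How high is the climb? I get a barrier that comes to 16.1 kcal/mol. And where does the step stop? I write down a reaction energy that comes to -6.8 kcal/mol between the isolated, relaxed molecules of the two sides. The barrier is that of a single starting conformer. The potential was fitted to ωB97M-V/def2-TZVPD. To agree with DFT on steps of this kind, the energy of the separated reactants was raised by four tenths of a kcal/mol.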